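`CCOC(=O)[C@@H:1](C)[c:7]1[n:5][o:4][c:3](=O)[o:6]1`

C1-N5 forms, and C1-C7, N5-O4 and C3-O6 break in `CCOC(=O)[C@@H:1](C)[c:7]1[n:5][o:4][c:3](=O)[o:6]1>>CCOC(=O)[C@@H:1](C)[N:5]=[C:7]=[O:6].O=[C:3]=[O:4]`. The step drawn here, read from left to right, is a loss of carbon dioxide from a dioxazolone to an isocyanate (the Lossen type).

What stands on the left? A single molecule, `CCOC(=O)[C@@H:1](C)[c:7]1[n:5][o:4][c:3](=O)[o:6]1`, built on a five-membered ring of two carbons, one nitrogen and two oxygens. Going round it, C7 is joined to N5, N5 to O4, O4 to C3, C3 to O6, and O6 to C7. C3 also bears a carbonyl oxygen outside the ring, an atom without a label.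

What sits at C1? It is bonded to C7 and carries a hydrogen, a methyl group and an ethyl ester group; it is a stereocentre.

What stands on the right? Two molecules. One is the isocyanate `CCOC(=O)[C@@H:1](C)[N:5]=[C:7]=[O:6]`, in which N5 stands between C1 and C7, and C7 ends in O6. The other is carbon dioxide, `O=[C:3]=[O:4]`, with C3 between O4 and the unlabelled oxygen.

Which bonds are new, and which are gone? C1-N5 is the one new bond: C1 passes from C7 to N5. C1-C7 breaks, N5-O4 breaks and C3-O6 breaks. C7-O6 rises to a double bond, and O4-C3 rises to a double bond.

By reaction energy is meant the difference between the separate, relaxed molecules of the two sides; the geometries come from B3LYP-D3(BJ)/def2-SVP and stay the same at both levels; the energies are electronic, in the gas phase. From M06-2X/def2-TZVP to ωB97M-V/def2-TZVP this step's reaction energy goes from -40.4 kcal/mol to -38.6 kcal/mol: the reaction energy shifts by +1.8 kcal/mol. Within the class, over 256 counted steps, the median shift is +1.6 kcal/mol, with eight of ten between +1.4 kcal/mol and +1.9 kcal/mol; among those counted, this step lies inside that span. For a further step in this class, the class's rule gives its reaction energy at ωB97M-V/def2-TZVP as the one at M06-2X/def2-TZVP plus 1.6 kcal/mol, allowing 0.3 kcal/mol (how far the span above reaches from its median); what the margin covers is the shift's spread among the counted steps, not the error of either level. On this step: -40.4 kcal/mol plus 1.6 kcal/mol gives -38.8 kcal/mol; the calculation at ωB97M-V/def2-TZVP has -38.6 kcal/mol, a gap of 0.2 kcal/mol, inside the margin.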